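In `C=[CH:6][N:4](C)[C:7](O)=[O:2]>>C=[CH:6][O:2]/[C:7](O)=[N:4]/C` the bond to be made is C6-O2 and the bond to be broken is N4-C6. A class here gathers steps in which the same bonds change; in this step a carbon-oxygen bond forms, a carbon-nitrogen bond breaks, a carbon-nitrogen single bond becomes a double bond and a carbon-oxygen double bond becomes a single bond; its fellow members are steps that start from one molecule, from two public data sets, recomputed here. The class takes in which changing bonds share an atom and leaves out all else in a structure; in size the members go up to 10 non-hydrogen atoms. The reactant is a carbamic acid whose nitrogen carries three carbon substituents. N4 is bonded to a methyl group, to the vinyl carbon C6 and to the carbonyl carbon C7. C6 bears one hydrogen and is doubly bonded to a terminal methylene group. C7 bears a hydroxyl group in addition to N4 and the carbonyl oxygen O2, and O2 is bonded to C7 alone. N4 and O2 are both attached to C7, and the vinyl group passes from the nitrogen to the oxygen through C6. N4-C6 and C6-O2 meet at C6, while N4-C7 and C7-O2 meet at C7. At the saddle point the reacting atoms C6, N4, C7 and O2 form a ring of four atoms. N4-C7 rises to a double bond, and C7-O2 drops to a single bond. In the product O2 bridges C6 and C7 as an ether-type oxygen, N4 bears the methyl group and its double bond to C7, and C7 bears the hydroxyl group, O2 and N4. Electronic energies in the gas phase, barriers from the minimum at the reactant end of the path; both levels on geometries from B3LYP-D3(BJ)/def2-SVP. The barrier of this step: 72.0 kcal/mol at M06-2X/def2-TZVP; 69.8 kcal/mol at ωB97M-V/def2-TZVP; the move, -2.2 kcal/mol. Its class, 122 steps computed alike, has a median of -2.3 kcal/mol for that change, with eight of ten from -3.6 kcal/mol to -1.6 kcal/mol: this step lies inside that span. For a next step of this class computed alike, add the class's median to its barrier at M06-2X/def2-TZVP and allow 1.3 kcal/mol either way for the barrier at ωB97M-V/def2-TZVP: of the steps counted, eight of ten or more bear that out. On this step itself the barrier at M06-2X/def2-TZVP lies 2.2 kcal/mol from the one at ωB97M-V/def2-TZVP; the median added brings it to 69.7 kcal/mol, 0.1 kcal/mol away: within the allowance. This step belongs to the 122 steps counted.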